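The forecaster thought straight away of the sulfur atom and its lone pairs. The step as drawn is `CCCCC[S:6]C.FC(F)(F)[C:4](=[O:7])[O:8][OH:1]>>CCCCC[S@@:6](C)=[O:1].FC(F)(F)[C:4]([OH:7])=[O:8]`. As drawn, from left to right, this step is an oxidation of a sulfide or thiophene at sulfur by a peracid. The barrier is computed for the neutral sulfide and the neutral peracid in the gas phase, so it gives no rate, and this step alone does not show how a sulfide compares with its sulfoxide. Of the two molecules on the left, partner A is `CCCCC[S:6]C`, which bears S6, and partner B is `[O:7]=[C:4]([O:8][OH:1])C(F)(F)F`, which bears O1, C4, H1, O7 and O8.

Start with what the drawing gives away. S6 carries a methyl group and a pentyl chain. In partner B the trifluoromethyl group stands on C4, and C4 also carries O7 through a double bond and O8 through a single bond. O8 is joined to O1, and O1 carries H1. On the right, O1 is bonded to S6 and the former H1 is bonded to O7. Two bonds form in the drawing, S6-O1 and H1-O7. Two bonds break, O1-H1 and O1-O8. O8-C4 rises to a double bond and C4-O7 drops to a single bond, so the acid on the right carries its hydrogen on O7.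

The forecaster reasoned that S6 would attack O1 along the axis of the weak O1-O8 bond. It reasoned that the trifluoromethyl group would make O1 more electrophilic, and that this would bring the barrier down. The forecaster judged that a quite nucleophilic sulfide should help further. The forecaster reasoned that trading a weak peroxide bond for a strong sulfur-oxygen bond would release a great deal of energy. It concluded that so strongly downhill a step should have an early transition state. At that point O1-O8 should be stretched but unbroken, and S6-O1 should still be long. The forecaster pictured H1 still bonded to O1 there, with O1-H1 slightly stretched.

Now the calculation, and first the height of the step. Unless something else is named, an energy here is an electronic energy at PBE0-D3(BJ)/def2-TZVP on geometries from B3LYP-D3(BJ)/def2-SVP in the gas phase and a barrier is counted from the complex of the two partners. Level after level on the same structures (the saddle point and the minima on both sides, from B3LYP-D3(BJ)/def2-SVP), the barrier in electronic energy above the complex of the two partners in the gas phase reads 6.2 kcal/mol at B3LYP-D3(BJ)/def2-SVP, 4.6 kcal/mol at B3LYP/6-31G(d), 13.8 kcal/mol at M06-2X/6-311+G(d,p), 12.3 kcal/mol at ωB97X-D/def2-TZVP and 8.0 kcal/mol at PBE0-D3(BJ)/def2-TZVP. The blind forecast of 9.0 kcal/mol for the barrier in electronic energy above the complex of the two partners at PBE0-D3(BJ)/def2-TZVP//B3LYP-D3(BJ)/def2-SVP in the gas phase was 1.0 kcal/mol too high, which counts as a hit. The step as a whole comes to a reaction energy of -60.5 kcal/mol between the minima at the two ends of the path, in electronic energy at PBE0-D3(BJ)/def2-TZVP//B3LYP-D3(BJ)/def2-SVP in the gas phase. The surrounding medium is the next thing a chemist asks about. Going from the gas phase to the SMD (solvation model based on density) continuum model of acetonitrile at B3LYP-D3(BJ)/def2-SVP, in electronic energy, moves the barrier, counted from the separated molecules, by 0.5 kcal/mol: the two values count as about the same. Going from the gas phase to the SMD (solvation model based on density) continuum model of toluene at B3LYP-D3(BJ)/def2-SVP, in electronic energy, moves the barrier, counted from the separated molecules, by 0.7 kcal/mol: the two values count as about the same.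

On to the geometry, beginning with the peroxide link of partner B. The optimised structures have O1-O8 at 1.43 Å at the reactant end of the path and O1-O8 at 1.68 Å at the transition state. The forecast of 1.88 Å for O1-O8 was 0.20 Å too long. The hydrogen on O1 is the next question. Here the calculation has O1-H1 at 1.00 Å at the reactant end of the path and O1-H1 at 0.99 Å at the transition state. The forecast of 1.01 Å for O1-H1 was 0.02 Å too long, which counts as a hit.

The two new bonds remain to be read off. For the sulfur-oxygen bond, the path runs through S6-O1 at 2.35 Å to S6-O1 at 1.54 Å at the product end of the path. The hydrogen's new partner shows H1-O7 at 1.87 Å at the transition state and H1-O7 at 1.05 Å at the product end of the path.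

Distances give one view of a bond, and bond orders give another. The charges are IAO charges and the bond orders are of Wiberg's kind, in the IAO basis, at B3LYP-D3(BJ)/def2-SVP. The two forming bonds show S6-O1 with a bond order of 0.30 at the transition state and H1-O7 with a bond order of 0.07. The two breaking bonds show O1-H1 with a bond order of 0.78 and O1-O8 with a bond order of 0.65. Around C4, the computed structure has O8-C4 with a bond order of 1.26 and C4-O7 with a bond order of 1.69.

What about the charge? Partner A has given up 0.30 e of charge at the transition state, and partner B has taken up 0.30 e of charge at the transition state. Atom by atom, sulfur shows S6 with a charge of 0.11 e at the reactant end of the path and S6 with a charge of 0.28 e at the transition state. The oxygen left on the acid, O8, shows O8 with a charge of -0.14 e at the reactant end of the path and O8 with a charge of -0.26 e at the transition state.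

How far has each bond come? S6-O1 has made 25% of its change in bond order. O1-O8 has made 33% of its change in bond order. H1-O7 has made 7% of its change in bond order. O1-H1 has made -8% of its change in bond order. As for the sequence, along the path O1-O8 changes before O1-H1, and along the path H1-O7 and O1-H1 change together. The path has a single stage, and the four bonds give a synchronicity of 0.33 at the transition state. On average the four forming and breaking bonds stand at 14% of their change in bond order at the transition state. The blind forecast that the transition state would be early holds: the saddle point is early.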